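The forecaster thought of the ring before anything else. The step is drawn as `C[c:5]1[n:9][n:1][n:4](-c2ccccc2-c2cc(F)cc(F)c2)[n:3]1>>C[C:5]#[N+:3][N-:4]c1ccccc1-c1cc(F)cc(F)c1.[N:9]#[N:1]`. The step drawn here, read from left to right, is a loss of dinitrogen from a 2-substituted tetrazole to a nitrile imine.

What can be read off the drawing? The ring on the left has five members: C5, N9, N1, N4 and N3. C5 bears the methyl group. N4 bears a phenyl ring, and next to that attachment point the phenyl ring holds a second ring with two fluorines. C5-N9 and N4-N1 break. N9 and N1 leave as dinitrogen, and C5, N3 and N4 stay joined as a chain with a positive charge on N3 and a negative one on N4. What has to be known is what this costs, and what the structure looks like at the top of the path.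

The forecaster reasoned that the ring would lose two bonds at once and give up its stabilization before the triple bond of dinitrogen was complete. The forecaster judged that taking such a ring apart would be costly. It expected the biaryl group on N4 to carry the negative charge of the product into its rings by conjugation, which would lower the energy of that dipole and of the transition state. The forecaster concluded that this help would fall short of the cost of opening the ring. A stable ring going over to a reactive dipole and dinitrogen should also cost energy overall. The forecaster inferred that the transition state would resemble the products and stand late on the path, with both breaking bonds long. It reasoned that C5-N9 should stretch further than N4-N1. C5 would be on its way to a triply bonded nitrilium carbon, it argued, and nitrogen-nitrogen bonds at partial order would tolerate intermediate lengths. The forecaster guessed a length for each of the two bonds and a height for the barrier.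

Each of these needs a number, and the energies come next. Unless something else is named, barriers are counted from the minimum at the reactant end of the path and given in electronic energy, in the gas phase, at ωB97M-V/def2-TZVP//B3LYP-D3(BJ)/def2-SVP. How much energy separates the two ends of the path? The calculation arrives at a reaction energy that comes to 17.9 kcal/mol in electronic energy between the minima at the two ends of the path at ωB97M-V/def2-TZVP//B3LYP-D3(BJ)/def2-SVP in the gas phase. How high is the top of the path? The computed answer is a barrier of 44.4 kcal/mol in electronic energy above the minimum at the reactant end of the path at ωB97M-V/def2-TZVP//B3LYP-D3(BJ)/def2-SVP in the gas phase. The blind forecast of 39.0 kcal/mol for the barrier in electronic energy above the minimum at the reactant end of the path at ωB97M-V/def2-TZVP//B3LYP-D3(BJ)/def2-SVP in the gas phase lies 5.4 kcal/mol under the calculated value.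

Is that top a true saddle point? The optimised structure there has a single imaginary frequency of 440i cm-1. How many stages does the path have? Along the path the bonds change in one stage.

Now the geometry, one bond at a time. For the carbon-nitrogen bond the computed path has C5-N9 measuring 1.36 Å at the reactant end of the path, and then C5-N9 measuring 1.77 Å at the transition state. The forecast of 2.15 Å for C5-N9 is 0.38 Å longer than the calculated value. The nitrogen-nitrogen bond is the other one to check. Here the optimised structures have N4-N1 measuring 1.33 Å at the reactant end of the path, and then N4-N1 measuring 2.20 Å at the transition state. The forecast of 1.95 Å for N4-N1 is 0.25 Å shorter than the calculated value. The guess that C5-N9 would stretch further than N4-N1 does not hold.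

Lengths need a companion measure, and its terms have to be fixed. By bond order is meant the Wiberg bond order in the IAO basis, by charge the IAO charge, at B3LYP-D3(BJ)/def2-SVP. For the leaving pair the calculation has N9 with a charge of -0.21 e at the reactant end of the path, and then N9 with a charge of -0.05 e at the transition state. Its partner atom shows N1 with a charge of -0.09 e at the reactant end of the path, and then N1 with a charge of -0.03 e at the transition state.

What bonding is left in the two bonds that break? The saddle point has a C5-N9 bond order of 0.54 and an N4-N1 bond order of 0.30. And in the bonds that strengthen? The same structure has a C5-N3 bond order of 1.90 and an N1-N9 bond order of 2.52. Which motion carries the structure over the top? C5-N9 makes up 88% of the stretching of the two breaking bonds in the imaginary mode, and N4-N1 makes up 12% of the stretching of the two breaking bonds in the imaginary mode. How far has each breaking bond come? C5-N9 has made 60% of its change in bond order at the transition state, and N4-N1 has made 77% of its change in bond order. The two breaking bonds have made 68% of their change in bond order on average. The blind forecast that the transition state would be late holds: this is a late transition state.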